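`C[SiH:2](C)[CH2:5][C:9](C=O)=[O:6]>>C[SiH:2](C)[O:6][C:9](C=O)=[CH2:5]`

`C[SiH:2](C)[CH2:5][C:9](c1cc(F)cc(F)c1)=[O:6]>>C[SiH:2](C)[O:6][C:9](c1cc(F)cc(F)c1)=[CH2:5]`

As drawn, from left to right, either reaction is a 1,3-shift of a silyl group from carbon to oxygen.

The formyl member and the 3,5-difluorophenyl member share one core: a dimethylsilyl group, silicon Si2 with two methyl groups and one hydrogen, bonded through the methylene carbon C5 to the carbonyl carbon C9, whose oxygen is O6. Each reactant is thus a ketone with a silylmethyl group on C9. In both reactions, Si2-O6 forms and Si2-C5 breaks, so the silicon leaves carbon and ends on oxygen. C5-C9 rises to a double bond, and C9-O6 drops to a single bond. The one group that differs stands on C9: the formyl member has a formyl group there, which places an aldehyde next to the ketone, and the 3,5-difluorophenyl member has a 3,5-difluorophenyl group, bonded to C9 through a ring carbon. C9 is an end of neither Si2-O6 nor Si2-C5; it is the atom next to C5 and O6, and the changed group is bonded directly to it. Each product is a silyl enol ether: the terminal methylene C5 is double-bonded to C9, and C9 carries O6, which bears the dimethylsilyl group, and the varied group.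

Both members' barriers are counted from the reactant at its lowest located minimum; the level B3LYP-D3(BJ)/def2-SVP and the gas phase apply to every barrier here; gaps of 1.0 kcal/mol or less are left uncalled; the geometries come from B3LYP-D3(BJ)/def2-SVP for both kinds of energy, the harmonic frequencies from the same level; the zero-point-corrected energy is the electronic energy plus the zero-point energy of the harmonic vibrations.

The formyl member's barrier stands at 35.6 kcal/mol and the 3,5-difluorophenyl member's at 33.1 kcal/mol in electronic energy; between the two lies a gap of 2.5 kcal/mol, the 3,5-difluorophenyl member being the lower.

The formyl member comes to a barrier of 34.6 kcal/mol in the zero-point-corrected energy, the 3,5-difluorophenyl member to one of 32.1 kcal/mol; the 3,5-difluorophenyl member's is the lower by 2.5 kcal/mol.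

The barriers move by -1.0 kcal/mol for the formyl member and by -1.0 kcal/mol for the 3,5-difluorophenyl member between electronic energy and the zero-point-corrected energy; the gap, the 3,5-difluorophenyl member's barrier less the formyl member's, stays at -2.5 kcal/mol: unchanged to the tenth.

With 196 pairs of 185 reactions of this class counted, 0.9 kcal/mol is the median size of a barrier's move and 0.2 kcal/mol that of a gap's; eight of ten gaps move by 0.3 kcal/mol or less; 127 of the pairs have a gap that is called in electronic energy: in the zero-point-corrected energy the order is kept in 122 of these, turned round in none and too close to call in 5; this pair is among those counted.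

With a further pair of the class in view, the gap in the zero-point-corrected energy is estimated as the gap in electronic energy, plus or minus 0.3 kcal/mol in eight cases of ten; against a gap's 0.2 kcal/mol, a barrier's own median move is 0.9 kcal/mol: twice as much or more; how true the harmonic treatment is lies outside these numbers.

Worked on this pair: a move of 0.0 kcal/mol, within the allowance of 0.3 kcal/mol; the 3,5-difluorophenyl member has the lower barrier in electronic energy and in the zero-point-corrected energy alike: the order holds.

How often such an estimate holds was counted on some computed cases of the class; for further cases it may hold less often.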